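`o1[c:10]([CH2:12][OH:2])[c:6]([c:7](c2c1cccc2)=[O:8])-[c:13]1[c:11](cc(OC)c[cH:5]1)[OH:4]`

Begin at the bond C6-C13, the single bond you will watch turn. `o1[c:10]([CH2:12][OH:2])[c:6]([c:7](c2c1cccc2)=[O:8])-[c:13]1[c:11](cc(OC)c[cH:5]1)[OH:4]` On one side, C6 belongs to a chromone frame, whose pyranone ring carries its ring oxygen on C10 and shares an edge with a benzene ring. On the other side, C13 belongs to a benzene ring with a methoxy group opposite C13. Picture these units as blades on a hinge. What happens here is a turn about the bond that joins two aromatic rings, through the plane. Every figure you meet below has one origin. OrbMol v2 (a neural network potential) provided both geometries and energies. Now look at what flanks the hinge, atom by atom, on both blades. Next to the axis, C10 bears a methylene carbon, C7 bears a carbonyl oxygen, C11 bears a hydroxy group and C5 bears a hydrogen. Which neighbours meet as the blades swing across? Going through the plane brings C10 past C5 and C7 past C11.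

The drawing leaves questions open, and you can put them in order. How far do the blades stand out of line at each point? How tight do the passing edges get? What else moves along with the hinge? What does the whole passage cost?

Take the shape first. The twist of one ring against the other is about 50° at the start, 4° at the saddle point and about 55° at the end. The torsion C10-C6-C13-C11 measures -176° in the transition structure, and C6-C13 is 1.49 Å at the start, 1.51 Å at the transition state and 1.48 Å at the end. Now for the edges. On the edge where C10 faces C5, the closest contact at the transition state is H12···H5 at 1.85 Å. On the edge where C7 faces C11, the closest contact at the saddle point is O8···H4 at 1.54 Å. What else moves? C10-C12 turns as well on the way, and the torsion C6-C10-C12-O2 is -45° at the transition state. The group joined through C11-O4 turns as well.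

Now the cost, read along the path. Barriers start from the starting minimum, in gas-phase electronic energy, unless said otherwise. The passage demands a climb of 17.9 kcal/mol in electronic energy to the saddle point, and the thermal count gives a free energy barrier of 18.5 kcal/mol at 298 K (low modes treated after Grimme). The path was traced from one initial conformer. Now stand at the top and look down the far side, where the path offers a barrier of 14.7 kcal/mol in electronic energy for the way back. Counted from the start, the final form is 3.2 kcal/mol higher in electronic energy, and in free energy at 298 K, end minus start is 2.4 kcal/mol. The potential approximates ωB97M-V with def2-TZVPD. Your walk covered one route across the plane. A second flat form, C10 beside C11, was left out.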